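The molecule is a small nitrile with an amine next to the cyano group. A stereogenic carbon bears four different neighbours: a hydrogen, a methyl group, a methylamino group and the carbon of the cyano group. The product has the same carbon skeleton around that centre, but the two-atom unit is attached through its nitrogen, which is drawn with a formal positive charge, while the terminal carbon is drawn with a formal negative charge. The labelled reaction is `CN[C@@H:1](C)[C:3]#[N:9]>>CN[C@@H:1](C)[N+:9]#[C-:3]`. Here C1 is the stereogenic carbon, C3 the cyano carbon and N9 the cyano nitrogen. Reading from left to right, the bond C1-C3 breaks and the bond C1-N9 forms, while the triple bond between C3 and N9 is drawn on both sides. The methyl group and the methylamino group stay on C1 throughout.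

What do the three labelled atoms carry at the two ends of the path and at the saddle point between them? Atom by atom, the IAO charge, at B3LYP-D3(BJ)/def2-SVP, in e at the reactant end of the path, then at the transition state, then at the product end: C3 0.09, -0.30, -0.11; C1 -0.01, 0.14, 0.11; N9 -0.24, -0.36, -0.15. The two atoms of the migrating unit come into view here, the carbon that leaves C1 and the nitrogen that arrives at it: C3 is more negative at the transition state than at either end of the path: by 0.39 e than at the reactant end, by 0.19 e than at the product end; N9 is more negative at the transition state than at either end of the path: by 0.12 e than at the reactant end, by 0.21 e than at the product end. The remaining labelled atom is the stereogenic centre, which has the nitrogen of the methylamino group as a direct neighbour, and the calculation finds that among the labelled atoms C1 has become more positive by 0.15 e on the way to the transition state, more than any other.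

How far has each of the two changing bonds come when the saddle point is reached? In the order reactant end of the path, transition state, product end, the bonds that change have these Wiberg orders (IAO basis, at B3LYP-D3(BJ)/def2-SVP): C1-N9 0.02, 0.14, 0.92; C1-C3 1.00, 0.25, 0.03. Both bonds share the atom C1, one running to the carbon end of the two-atom unit and the other to its nitrogen end, and of the bonds that form or break, C1-C3, which breaks, has come furthest at the transition state, 77% of its change in bond order, and C1-N9, which forms, least, 13%. Do the two changes keep pace with each other? In the computed measure for this, the synchronicity at the transition state is 0.29: it is counted over the bonds that form or break (C1-N9 and C1-C3), and 1 would mean that all of them have gone through the same share of their change in bond order.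

How high does the saddle point lie? For this turn of the cyano group from its carbon end to its nitrogen end the calculation gives a barrier in electronic energy above the minimum at the reactant end of the path at ωB97M-V/def2-TZVP//B3LYP-D3(BJ)/def2-SVP in the gas phase that comes to 43.6 kcal/mol.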